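`O=Cc1cc[n:7][c:4]([N:3]=[N+:8]=[N-:2])c1`

Let us start with what the drawing gives us. A pyridine ring carries an azide group on C4, the carbon right next to the ring nitrogen N7, and a formyl group on the ring carbon opposite N7. N3 is the azide nitrogen bonded to C4, N8 is its central nitrogen and N2 is its terminal nitrogen. We write the step out: `O=Cc1cc[n:7][c:4]([N:3]=[N+:8]=[N-:2])c1>>O=Cc1cc[n:7]2[n:2][n:8][n:3][c:4]2c1`. On the right-hand side the drawing has a five-membered ring fused to the six-membered ring. The new bond is N7-N2, which joins the terminal azide nitrogen to the ring nitrogen.

As drawn, from left to right, this step is an azide-tetrazole ring closure.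

Here is what we want to settle. How high is the climb to the saddle point of this step? And which numbers does one and the same saddle point carry, once we vary the kind of energy, the level and the medium?

What follows is electronic energy at ωB97M-V/def2-TZVP on geometries from B3LYP-D3(BJ)/def2-SVP in the gas phase wherever nothing else is named, with each barrier counted from the reactant at its lowest located minimum. Our starting value is a barrier in electronic energy above the reactant at its lowest located minimum at ωB97M-V/def2-TZVP//B3LYP-D3(BJ)/def2-SVP in the gas phase that comes to 20.2 kcal/mol. Now we go through the kinds of energy for this same saddle point. Next comes a barrier in electronic energy with zero-point energy above the reactant at its lowest located minimum at ωB97M-V/def2-TZVP//B3LYP-D3(BJ)/def2-SVP in the gas phase that comes to 19.7 kcal/mol. Then we write down a barrier in enthalpy above the reactant at its lowest located minimum at ωB97M-V/def2-TZVP//B3LYP-D3(BJ)/def2-SVP in the gas phase that comes to 19.0 kcal/mol. The board now gets a barrier in free energy (harmonic, 1 atm) above the reactant at its lowest located minimum at ωB97M-V/def2-TZVP//B3LYP-D3(BJ)/def2-SVP in the gas phase that comes to 20.5 kcal/mol. The low modes bring us to a barrier in free energy (low modes after Grimme, 1 atm) above the reactant at its lowest located minimum at ωB97M-V/def2-TZVP//B3LYP-D3(BJ)/def2-SVP in the gas phase that comes to 20.4 kcal/mol.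

A standard state fixes the concentration or pressure at which every species is taken, and a free energy is quoted for that reference. Under the other standard state we write a barrier in free energy (harmonic, 1 M) above the reactant at its lowest located minimum at ωB97M-V/def2-TZVP//B3LYP-D3(BJ)/def2-SVP in the gas phase that comes to 20.5 kcal/mol, and beside it a barrier in free energy (low modes after Grimme, 1 M) above the reactant at its lowest located minimum at ωB97M-V/def2-TZVP//B3LYP-D3(BJ)/def2-SVP in the gas phase that comes to 20.4 kcal/mol.

Now we hold the geometries still and change what is evaluated on them. On the geometries optimised at B3LYP-D3(BJ)/def2-SVP, the saddle point's and those of the minima on both sides, the barrier in electronic energy above the reactant at its lowest located minimum in the gas phase comes to 20.7 kcal/mol at B3LYP-D3(BJ)/def2-SVP, 17.9 kcal/mol at B3LYP-D3(BJ)/6-31G(d), 22.6 kcal/mol at M06-2X/6-311+G(d,p), 20.9 kcal/mol at PBE0-D3(BJ)/def2-SVP and 20.2 kcal/mol at ωB97M-V/def2-TZVP. We take these one by one. Set against B3LYP-D3(BJ)/def2-SVP, B3LYP-D3(BJ)/6-31G(d)//B3LYP-D3(BJ)/def2-SVP lowers the barrier, counted from the reactant at its lowest located minimum, by 2.7 kcal/mol, both in electronic energy in the gas phase. Next on the board, set against B3LYP-D3(BJ)/def2-SVP, M06-2X/6-311+G(d,p)//B3LYP-D3(BJ)/def2-SVP raises the barrier, counted from the reactant at its lowest located minimum, by 2.0 kcal/mol, both in electronic energy in the gas phase. Then, set against B3LYP-D3(BJ)/def2-SVP, PBE0-D3(BJ)/def2-SVP//B3LYP-D3(BJ)/def2-SVP moves the barrier, counted from the reactant at its lowest located minimum, by 0.2 kcal/mol, which counts as about the same, both in electronic energy in the gas phase.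

Last come the solvents, two of them, each in two continuum models. Going from the gas phase to a conductor-like polarizable continuum model of acetonitrile at B3LYP-D3(BJ)/def2-SVP, in electronic energy, lowers the barrier, counted from the reactant at its lowest located minimum, by 1.2 kcal/mol, and going from the gas phase to the SMD (solvation model based on density) continuum model of acetonitrile at B3LYP-D3(BJ)/def2-SVP, in electronic energy, lowers the barrier, counted from the reactant at its lowest located minimum, by 2.0 kcal/mol. For the other solvent, going from the gas phase to a conductor-like polarizable continuum model of toluene at B3LYP-D3(BJ)/def2-SVP, in electronic energy, moves the barrier, counted from the reactant at its lowest located minimum, by 0.6 kcal/mol, which counts as about the same, and going from the gas phase to the SMD (solvation model based on density) continuum model of toluene at B3LYP-D3(BJ)/def2-SVP, in electronic energy, lowers the barrier, counted from the reactant at its lowest located minimum, by 1.3 kcal/mol.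

Where does the step lead? The closure ends with a reaction energy of 0.4 kcal/mol in electronic energy between the minima at the two ends of the path at B3LYP-D3(BJ)/def2-SVP in the gas phase. The step shows a reaction energy of -5.1 kcal/mol in electronic energy between the minima at the two ends of the path at ωB97M-V/def2-TZVP//B3LYP-D3(BJ)/def2-SVP in the gas phase.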